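`C[C:2]1=[CH:9][C@@H:4](c2ccncc2)[O:3]1>>C[C:2](/[CH:9]=[CH:4]/c1ccncc1)=[O:3]`

`CC(C)(C)O[C@H:4]1[CH:9]=[C:2](C)[O:3]1>>CC(C)(C)O/[CH:4]=[CH:9]/[C:2](C)=[O:3]`

Read from left to right, both reactions drawn here are of one class: each is a four-electron ring opening of a 2H-oxete.

Both reactions share one reacting skeleton: a four-membered ring of O3, C2, C9 and C4, with a double bond drawn between C2 and C9, a methyl group on C2 and a hydrogen on each of C9 and C4. O3 is joined to both C2 and C4. The bond that breaks is O3-C4, which opens the ring, and no new bond forms between the labelled atoms. O3-C2 rises to a double bond, C9-C4 rises to a double bond, and C2-C9 drops to a single bond.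

The one group that is changed stands directly on C4, an atom that loses its bond to O3. In the 4-pyridyl member, C4 carries a pyridine ring, attached through the ring carbon opposite the ring nitrogen. In the tert-butoxy member, C4 carries an oxygen that bears a tert-butyl group. Each product is an open-chain methyl ketone: C2 holds the methyl group and the carbonyl oxygen O3, and the chain runs through C9 to C4, which keeps the changed group. The double bond between C9 and C4 is drawn trans in both products.

The numbers compared are electronic energies in the gas phase; no lower barrier is named where the two lie within 1.0 kcal/mol; each structure is the one optimised at B3LYP-D3(BJ)/def2-SVP, whatever the level of its energy; a barrier means, for both members, the height above the reactant at its lowest located minimum.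

At B3LYP-D3(BJ)/def2-SVP the calculation gives 19.9 kcal/mol for the 4-pyridyl member and 10.2 kcal/mol for the tert-butoxy member; the tert-butoxy member's is the lower by 9.7 kcal/mol.

The barriers at ωB97M-V/def2-TZVP are 23.8 kcal/mol for the 4-pyridyl member and 12.6 kcal/mol for the tert-butoxy member, a gap of 11.2 kcal/mol with the tert-butoxy member as the lower.

With the change of level the 4-pyridyl member's barrier moves by +3.9 kcal/mol and the tert-butoxy member's by +2.4 kcal/mol; the tert-butoxy member's barrier less the 4-pyridyl member's makes a gap of -9.7 kcal/mol before the change and of -11.2 kcal/mol after, a move of 1.5 kcal/mol.

Over 368 counted pairs, made of 264 reactions of this class, 3.5 kcal/mol is the median size of a barrier's move and 0.3 kcal/mol that of a gap's; eight of ten gaps move by 1.5 kcal/mol or less; the order that is called at B3LYP-D3(BJ)/def2-SVP, in 296 pairs, stands at ωB97M-V/def2-TZVP in 279, is turned round in none and is too close to call in 17; the count holds this pair too.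

Turning to a further pair of the class, carry the gap over from B3LYP-D3(BJ)/def2-SVP to ωB97M-V/def2-TZVP unchanged and allow 1.5 kcal/mol, which covers eight cases of ten; a barrier by itself moves by 3.5 kcal/mol in the median, at least twice as far as a gap (0.3 kcal/mol); how true either level is lies outside these numbers.

Here the gap moves by 1.5 kcal/mol and so lies within the 1.5 kcal/mol that eight of ten keep; and the order stands: the lower barrier is the tert-butoxy member's at B3LYP-D3(BJ)/def2-SVP and at ωB97M-V/def2-TZVP.

How often such an estimate holds was counted on some computed cases of the class; for further cases it may hold less often.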